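Look first at what sits around the reacting carbons in `CC(=O)N(C)[C:1]1=[CH:8][CH:6]=[CH:4][C@:3]1(C)[CH:7]=O>>CC(=O)N(C)[C@@:1]1([CH:7]=O)[CH:8]=[CH:6][CH:4]=[C:3]1C`. Both sides are built on a five-membered carbon ring. On the left, C3 is the one saturated ring carbon, and it carries a methyl group and a formyl group whose carbon is C7. Its ring neighbour C1 bears the amide nitrogen, which also holds a methyl group and an acetyl group. On the right, C1 is the saturated carbon, with the nitrogen and the formyl group on it, while the methyl group stays on C3, now an alkene carbon. So C7-C3 breaks and C7-C1 forms. In the ring, C1-C8 and C6-C4 each drop to a single bond, while C3-C4 and C8-C6 each rise to a double bond.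

The step drawn here, read from left to right, is a [1,5]-sigmatropic shift of an acyl group around a cyclopentadiene ring.

From these structures the forecaster reasoned that the formyl carbon could bridge both ring ends through its empty pi orbital. It reasoned that the ring would run short of electrons there and that the nitrogen on C1 should relieve this at the receiving end. The forecaster judged that the methyl group on C3 would do little either way. The forecaster concluded that the nitrogen should bring the barrier down against an unsubstituted ring. The reactant should give up the conjugation of its nitrogen with the diene. The product should gain a more substituted alkene at C3 and a quaternary carbon shared by the nitrogen and the formyl group. The forecaster concluded that these effects would nearly cancel and that the lost conjugation would leave the product on the uphill side.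

Now to the climb itself. Barriers are counted from the minimum at the reactant end of the path; unless something else is named they are given in electronic energy, in the gas phase, at ωB97M-V/def2-TZVP//B3LYP-D3(BJ)/def2-SVP. The saddle point stands at a barrier of 13.9 kcal/mol in electronic energy above the minimum at the reactant end of the path at ωB97M-V/def2-TZVP//B3LYP-D3(BJ)/def2-SVP in the gas phase. The blind forecast of 19.0 kcal/mol for the barrier in electronic energy above the minimum at the reactant end of the path at ωB97M-V/def2-TZVP//B3LYP-D3(BJ)/def2-SVP in the gas phase lies 5.1 kcal/mol over the calculated value.

Other methods can be tried on the same structures. On the geometries optimised at B3LYP-D3(BJ)/def2-SVP, the saddle point's and those of the minima on both sides, the barrier in electronic energy above the minimum at the reactant end of the path in the gas phase comes to 13.8 kcal/mol at B3LYP-D3(BJ)/def2-SVP, 12.8 kcal/mol at M06-2X/6-31G(d), 11.8 kcal/mol at PBE0-D3(BJ)/def2-SVP, 14.6 kcal/mol at ωB97X-D/def2-TZVP and 13.9 kcal/mol at ωB97M-V/def2-TZVP. Each of these can be held against the method that made the geometries. Going from B3LYP-D3(BJ)/def2-SVP to M06-2X/6-31G(d)//B3LYP-D3(BJ)/def2-SVP, in electronic energy in the gas phase, moves the barrier, counted from the minimum at the reactant end of the path, by 1.0 kcal/mol, which counts as about the same. Next, going from B3LYP-D3(BJ)/def2-SVP to PBE0-D3(BJ)/def2-SVP//B3LYP-D3(BJ)/def2-SVP, in electronic energy in the gas phase, lowers the barrier, counted from the minimum at the reactant end of the path, by 2.0 kcal/mol. Then, going from B3LYP-D3(BJ)/def2-SVP to ωB97X-D/def2-TZVP//B3LYP-D3(BJ)/def2-SVP, in electronic energy in the gas phase, moves the barrier, counted from the minimum at the reactant end of the path, by 0.8 kcal/mol, which counts as about the same.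

Solvent comes last. Going from the gas phase to a conductor-like polarizable continuum model of acetonitrile at B3LYP-D3(BJ)/def2-SVP, in electronic energy, moves the barrier, counted from the minimum at the reactant end of the path, by 0.2 kcal/mol, which counts as about the same, and going from the gas phase to the SMD (solvation model based on density) continuum model of acetonitrile at B3LYP-D3(BJ)/def2-SVP, in electronic energy, moves the barrier, counted from the minimum at the reactant end of the path, by 0.2 kcal/mol, which counts as about the same. For the other solvent, going from the gas phase to a conductor-like polarizable continuum model of toluene at B3LYP-D3(BJ)/def2-SVP, in electronic energy, moves the barrier, counted from the minimum at the reactant end of the path, by 0.2 kcal/mol, which counts as about the same, and going from the gas phase to the SMD (solvation model based on density) continuum model of toluene at B3LYP-D3(BJ)/def2-SVP, in electronic energy, moves the barrier, counted from the minimum at the reactant end of the path, by 0.2 kcal/mol, which counts as about the same.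

That leaves where the step ends up. The step ends with a reaction energy of 2.4 kcal/mol in electronic energy between the minima at the two ends of the path at B3LYP-D3(BJ)/def2-SVP in the gas phase. It closes with a reaction energy of 1.7 kcal/mol in electronic energy between the minima at the two ends of the path at ωB97M-V/def2-TZVP//B3LYP-D3(BJ)/def2-SVP in the gas phase. The blind forecast of 1.0 kcal/mol for the reaction energy in electronic energy between the minima at the two ends of the path at ωB97M-V/def2-TZVP//B3LYP-D3(BJ)/def2-SVP in the gas phase lies 0.7 kcal/mol under the calculated value and counts as a hit.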